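`C[C@@:1]1(c2cccc([N+](=O)[O-])c2)[CH2:4][C:7](=O)[O:9]1`

The bonds that have to break are C4-C7 and C1-O9, and no bond has to be made between atoms that were unbonded: `C[C@@:1]1(c2cccc([N+](=O)[O-])c2)[CH2:4][C:7](=O)[O:9]1>>C[C:1](c1cccc([N+](=O)[O-])c1)=[CH2:4].O=[C:7]=[O:9]`.

As drawn, from left to right, this step is a loss of carbon dioxide from a beta-lactone ([2+2] cycloreversion to an alkene).

What does the reactant look like? It is a four-membered lactone: C1 is bonded to C4, C4 to C7, C7 to O9, and O9 to C1. C4 is a methylene carbon with two hydrogens. C7 carries a carbonyl oxygen outside the ring, and O9 has its two ring bonds and nothing else.

What sits on C1? Beyond its two ring bonds, C1 carries a methyl group and a phenyl ring. That phenyl ring has a nitro group on the carbon meta to the one bonded to C1. As drawn, C1 is a stereocentre.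

Where do the ring atoms go? C4-C7 joins the methylene carbon to the carbonyl carbon, and C1-O9 joins the ring oxygen to the carbon with the methyl group. With both bonds cut, the four ring atoms part into two pairs: C1 with C4, and C7 with O9.

What becomes of each pair? In the alkene, C4-C1 rises to a double bond, and C4 is the methylene end. C1 has three neighbours there and is no longer a stereocentre. The other product is carbon dioxide: O9-C7 rises to a double bond, and C7 has the two oxygens as its sole neighbours.

A solvent model enters by single points alone, on the geometries optimised in the gas phase; a barrier is counted from the reactant at its lowest located minimum; one level serves throughout, B3LYP-D3(BJ)/def2-SVP, and the energies are electronic. This step has a barrier of 32.4 kcal/mol in the gas phase and one of 29.5 kcal/mol in a conductor-like polarizable continuum model of toluene: a change of -2.9 kcal/mol. With 172 steps of this class counted, the shifts centre on a median of -2.1 kcal/mol, with eight of ten inside -3.5 kcal/mol to -0.3 kcal/mol; this step is one of the counted; it lies within that span. When a further step of the class is taken up, its barrier in the gas phase less 2.1 kcal/mol stands for the one in the conductor-like model of toluene, the margin being 1.8 kcal/mol, the farthest that the span runs from its median; what the margin covers is the shift's spread among the counted steps, not a model's error; the margin of this class is larger than half of its median shift (1.8 kcal/mol against 2.1 kcal/mol): in eight of ten counted steps the barrier shifts the same way, by -3.5 kcal/mol at one end and -0.3 kcal/mol at the other. For the step at hand, 32.4 kcal/mol less 2.1 kcal/mol gives 30.3 kcal/mol; the barrier computed in the conductor-like model of toluene is 29.5 kcal/mol; the two lie 0.8 kcal/mol apart, inside the margin; had nothing been taken off, 2.9 kcal/mol would lie between the two.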